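`COC(=O)[C:1]1=[C:4]([Si](C)(C)C)[CH2:9][N:8]=[N:5][CH2:2]1`

C2 is bonded to C1, which bears a methyl ester group, and C9 is bonded to C4, which bears a trimethylsilyl group, in the reaction `COC(=O)[C:1]1=[C:4]([Si](C)(C)C)[CH2:9][N:8]=[N:5][CH2:2]1>>COC(=O)[C:1]([C:4]([Si](C)(C)C)=[CH2:9])=[CH2:2].[N:8]#[N:5]`. As drawn, from left to right, this step is a retro-Diels-Alder loss of dinitrogen from a 3,6-dihydropyridazine to a diene. The reactant `COC(=O)[C:1]1=[C:4]([Si](C)(C)C)[CH2:9][N:8]=[N:5][CH2:2]1` is a six-membered ring of four carbon atoms and two adjacent nitrogen atoms. Read round that ring, C1 is double-bonded to C4, C4 is singly bonded to C9, C9 to N8, N8 is double-bonded to N5, N5 is singly bonded to C2, and C2 to C1. Both C2 and C9 are methylene carbons, each with two hydrogen atoms, and each holds one bond to nitrogen. The product side consists of two separate molecules. One is dinitrogen, `[N:8]#[N:5]`, made up of N8 and N5. The other is the open-chain diene `[CH2:2]=[C:1]([C:4](=[CH2:9])[Si](C)(C)C)C(=O)OC`, with C1 and C4 as its inner carbons and C2 and C9 as its methylene ends. C9-N8 breaks and C2-N5 breaks. Every bond on the product side joins atoms already bonded in the reactant. In the carbon chain, C9-C4 rises to a double bond, C1-C2 rises to a double bond, and C4-C1 drops to a single bond. N5-N8 rises to a triple bond. Both levels are run on one set of geometries, from B3LYP-D3(BJ)/def2-SVP; by reaction energy is meant the difference between the separate, relaxed molecules of the two sides; the comparison is of electronic energies in the gas phase. This step's reaction energy reads -25.9 kcal/mol at B3LYP-D3(BJ)/def2-SVP and -32.6 kcal/mol at ωB97M-V/def2-TZVP, a shift of -6.7 kcal/mol. Over 345 counted steps of this class, shifts run from -6.5 kcal/mol to -3.4 kcal/mol in eight cases of ten, with a median of -5.0 kcal/mol; this step is among those counted and lies under that span. For a further step in this class, the class's rule gives that step's reaction energy at ωB97M-V/def2-TZVP as the one at B3LYP-D3(BJ)/def2-SVP less 5.0 kcal/mol; 1.6 kcal/mol is the margin, that span's farthest reach from its median; that margin is on the change of level alone. On this step: -25.9 kcal/mol less 5.0 kcal/mol gives -30.9 kcal/mol; the calculation at ωB97M-V/def2-TZVP has -32.6 kcal/mol, 1.7 kcal/mol away, outside the margin.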